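The bonds to be made in `C[C:8]#[N+:5][CH2-:2].CCOC(=O)[CH:4]=[C:7](C)C>>CCOC(=O)[C@@H:4]1[C:8](C)=[N:5][CH2:2][C:7]1(C)C` are C8-C4 and C2-C7. The step drawn here, read from left to right, is a 1,3-dipolar cycloaddition of a nitrile ylide to an alkene. The nitrile ylide `[CH2-:2][N+:5]#[C:8]C` is a chain of three reacting atoms: C8 carries a methyl group and is triply bonded to N5, which bears a formal positive charge, and N5 is singly bonded to C2, a methylene carbon with a formal negative charge. The alkene `CCOC(=O)[CH:4]=[C:7](C)C` is an ethyl ester: the carbonyl carbon stands on C4, which also carries one hydrogen and is doubly bonded to C7, and C7 carries two methyl groups. The product `CCOC(=O)[C@@H:4]1[C:8](C)=[N:5][CH2:2][C:7]1(C)C` is one molecule with no formal charges, built on a five-membered ring that holds one nitrogen atom. The new bond C8-C4 joins the ylide carbon bearing the methyl group to the alkene carbon bearing the ester group. The new bond C2-C7 joins the methylene carbon to the alkene carbon bearing the two methyl groups. C4-C7 drops to a single bond, and no bond is broken outright. N5 is doubly bonded to C8 on the product side. C4 is drawn there as a stereocentre. Electronic energies in the gas phase are used throughout; each reaction energy is taken between the separate, relaxed molecules of the two sides; both levels are run on one set of geometries, from B3LYP-D3(BJ)/def2-SVP. From B3LYP-D3(BJ)/def2-SVP to B3LYP-D3(BJ)/def2-TZVP this step's reaction energy goes from -66.6 kcal/mol to -61.3 kcal/mol: the reaction energy shifts by +5.3 kcal/mol. In this class, with 262 steps counted, the median shift is +4.9 kcal/mol and eight of ten fall between +4.1 kcal/mol and +5.8 kcal/mol; this step is among those counted and lies inside that span. As to a further step of the class, its reaction energy at B3LYP-D3(BJ)/def2-SVP plus 4.9 kcal/mol stands for the one at B3LYP-D3(BJ)/def2-TZVP, usually to within 0.9 kcal/mol (how far that span reaches from its median); the margin is on the shift between the two levels alone, not on how accurate either level is. Applied to this step, the rule turns -66.6 kcal/mol into -61.7 kcal/mol (plus 4.9 kcal/mol), where B3LYP-D3(BJ)/def2-TZVP gives -61.3 kcal/mol; the two values lie 0.4 kcal/mol apart, inside the margin.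

How often such an estimate holds was counted on some computed cases of the class; for further cases it may hold less often.

With the geometries unchanged, a better level, ωB97M-V/def2-TZVP, gives this step a reaction energy of -74.8 kcal/mol.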